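`C[SiH:3](C)[CH2:6]/[CH:2]=[CH:4]/c1cccnc1`

Si3-C4 has to be made and Si3-C6 has to be broken in the reaction as drawn: `C[SiH:3](C)[CH2:6]/[CH:2]=[CH:4]/c1cccnc1>>C[SiH:3](C)[C@H:4](c1cccnc1)[CH:2]=[CH2:6]`. The step drawn here, read from left to right, is a 1,3-silyl shift of an allylsilane. The reactant is a dimethylsilane: its silicon, Si3, carries two methyl groups and one hydrogen, and its fourth bond goes to the methylene carbon C6. C6 is bound to C2, and C2 is joined by a double bond to C4, with C6 and the pyridine ring drawn trans across it. That ring is attached to C4 through a ring carbon one atom removed from the ring nitrogen. Si3 passes from C6 to C4, the other end of the three-carbon chain C6, C2, C4. The product is an isomer of the reactant. In it, C4 holds four different partners, namely Si3, C2, the pyridine ring and a hydrogen, and the drawing fixes its configuration. C2-C4 drops to a single bond. C6-C2 rises to a double bond, and C6 becomes the methylene end of a vinyl group standing on C4. The two levels differ in how the energy is computed, not in the structures: the geometries are those of B3LYP-D3(BJ)/def2-SVP; a reaction energy is the difference between the reactant and the product, each at its lowest located minimum; all energies are electronic energies in the gas phase. This step's reaction energy is 8.4 kcal/mol at B3LYP/def2-SVP and 5.3 kcal/mol at B3LYP-D3(BJ)/def2-SVP: the reaction energy shifts by -3.1 kcal/mol. Over 227 counted steps of this class, the same change of level shifts the reaction energy by -2.0 kcal/mol in the median, by -2.8 kcal/mol to -0.7 kcal/mol in eight of ten; among those counted, this step lies under that span. With a further step of this class in hand, its reaction energy at B3LYP/def2-SVP less 2.0 kcal/mol stands for the one at B3LYP-D3(BJ)/def2-SVP, give or take 1.3 kcal/mol, that span's farthest reach from its median; what the margin covers is the shift's spread among the counted steps, not the error of either level. This step by the rule: 8.4 kcal/mol less 2.0 kcal/mol comes to 6.4 kcal/mol, where B3LYP-D3(BJ)/def2-SVP gives 5.3 kcal/mol, a gap of 1.1 kcal/mol, inside the margin; since the margin is the span's longer side, a step beyond the end nearer the median can still lie inside it.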